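In `[CH2:7]=[NH+:9][CH2-:5].COc1ccc([C:6]#[CH:8])cc1>>COc1ccc([C:6]2=[CH:8][CH2:7][NH:9][CH2:5]2)cc1`, the alkyne carbon C6 carries the 4-methoxyphenyl group, and its neighbour C8 carries hydrogen. The second member replaces this aryl group with a 2-pyridyl group, in `[CH:8]#[C:6]c1ccccn1`, bound through the ring carbon next to the pyridine nitrogen. The partner `[CH2:7]=[NH+:9][CH2-:5]` serves both members, with N9 between its two carbon ends, C5 and C7. Two bonds form, C5-C6 and C7-C8, and a five-membered ring closes through N9. C7-N9 drops to a single bond, and the triple bond C8-C6 drops to a double bond that stays in the ring. The varied group stands directly on C6, an atom that gains a bond, and one atom away from C8, the other alkyne end.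

Several questions are open. What does the exchange of the group do to the barrier? Does C5-C6, the bond at the substituted carbon, respond differently from C7-C8, the bond at its neighbour? How evenly do the two bonds progress, and where does the step end?

For the barrier, what follows is electronic energy at ωB97M-V/def2-TZVP on geometries from B3LYP-D3(BJ)/def2-SVP in the gas phase, with each barrier counted from the separated molecules, wherever nothing else is named. Across the pair, from the 4-methoxyphenyl member to the 2-pyridyl member the barrier in electronic energy above the separated molecules at ωB97M-V/def2-TZVP//B3LYP-D3(BJ)/def2-SVP in the gas phase goes down by 3.2 kcal/mol, from 2.2 kcal/mol to -1.0 kcal/mol.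

Each transition state has the reacting atoms in a ring of five atoms, and its bonds can be read one at a time. For these bonds, the bond orders are of Wiberg's kind, in the IAO basis, at B3LYP-D3(BJ)/def2-SVP. The transition state is early in both members. How far have C5-C6 and C7-C8 come in each member? The two members are about the same in the mean share of their change in bond order that the two forming bonds have made, the share of its change in bond order that C7-C8 has made and the share of its change in bond order that C5-C6 has made, all at the transition state. The evenness of the change is the next point to compare: the synchronicity at the transition state of the 2-pyridyl member, 0.77, is smaller than that at the transition state of the 4-methoxyphenyl member, 0.84. At the end of the step, the reaction energy in electronic energy between the separate, relaxed molecules of the two sides at ωB97M-V/def2-TZVP//B3LYP-D3(BJ)/def2-SVP in the gas phase for the 2-pyridyl member, -90.8 kcal/mol, is lower than that for the 4-methoxyphenyl member, -87.0 kcal/mol. One other pair of barriers stands beside the first: the barrier in electronic energy above the separated molecules at B3LYP-D3(BJ)/def2-SVP in the gas phase for the 4-methoxyphenyl member, -0.1 kcal/mol, is higher than that for the 2-pyridyl member, -3.7 kcal/mol.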